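Start from the drawing: `CO[C@@:9]12[CH:1]=[CH:6][C@@H:7]([O:11][C:5]1=O)[CH:8]=[C:4]2C>>CO[c:9]1[cH:1][cH:6][cH:7][cH:8][c:4]1C.O=[C:5]=[O:11]`. C9 carries the methoxy group and is also joined to C5, C1 and C4. Next door, C4 carries the methyl group and has a double bond to C8. C5 is the carbonyl carbon of the lactone bridge, and it is joined to C9 and to O11. C7 is the other bridgehead: it has one hydrogen and is joined to O11, C6 and C8. The six-membered carbon ring runs through C9, C1, C6, C7, C8 and C4, with C1 and C6 joined by its second double bond. Two bonds break, C9-C5 and C7-O11, and the bridge leaves as carbon dioxide while the carbon ring ends up as the arene on the right.

The step drawn here, read from left to right, is a retro-Diels-Alder loss of carbon dioxide from the bicyclic adduct of a 2-pyrone and an alkyne.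

The forecaster reasoned that forming an arene and releasing a small, very stable gas molecule should put the products below the reactant. The forecaster argued that a methoxy donor at the bridgehead should ease the loss, and that an arene taking shape in the transition state should do the same. The forecaster judged that the lactone bridge should be an excellent leaving fragment.

Convention for what follows: barriers are counted from the reactant at its lowest located minimum; unless something else is named they are given in electronic energy, in the gas phase, at ωB97M-V/def2-TZVP//B3LYP-D3(BJ)/def2-SVP. The question now is the height of the climb to the saddle point. The calculation places the step at a 16.6 kcal/mol barrier in electronic energy above the reactant at its lowest located minimum at ωB97M-V/def2-TZVP//B3LYP-D3(BJ)/def2-SVP in the gas phase. The blind forecast of 28.0 kcal/mol for the barrier in electronic energy above the reactant at its lowest located minimum at ωB97M-V/def2-TZVP//B3LYP-D3(BJ)/def2-SVP in the gas phase came out 11.4 kcal/mol too high.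

From where is that counted? The reactant is a single molecule on the left of the arrow. The minimum at the reactant end of the path is a starting point of its own, and from it the step shows a 16.6 kcal/mol barrier in electronic energy above the minimum at the reactant end of the path at ωB97M-V/def2-TZVP//B3LYP-D3(BJ)/def2-SVP in the gas phase.

Now the level of theory. Keeping the structures of the saddle point and of the minima on both sides as B3LYP-D3(BJ)/def2-SVP gave them, the barrier in electronic energy above the reactant at its lowest located minimum in the gas phase is 11.8 kcal/mol at B3LYP-D3(BJ)/def2-SVP, 10.5 kcal/mol at B3LYP-D3(BJ)/def2-TZVP, 15.4 kcal/mol at ωB97X-D/def2-TZVP and 16.6 kcal/mol at ωB97M-V/def2-TZVP. Each shift below is measured against the level that produced the geometry. For the first of these comparisons, in electronic energy in the gas phase, the change from B3LYP-D3(BJ)/def2-SVP to B3LYP-D3(BJ)/def2-TZVP//B3LYP-D3(BJ)/def2-SVP lowers the barrier, counted from the reactant at its lowest located minimum, by 1.3 kcal/mol. For the second, in electronic energy in the gas phase, the change from B3LYP-D3(BJ)/def2-SVP to ωB97X-D/def2-TZVP//B3LYP-D3(BJ)/def2-SVP raises the barrier, counted from the reactant at its lowest located minimum, by 3.6 kcal/mol.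

Solvent comes last. Going from the gas phase to a conductor-like polarizable continuum model of acetonitrile at B3LYP-D3(BJ)/def2-SVP, in electronic energy, lowers the barrier, counted from the reactant at its lowest located minimum, by 1.2 kcal/mol. With the other model of that solvent, going from the gas phase to the SMD (solvation model based on density) continuum model of acetonitrile at B3LYP-D3(BJ)/def2-SVP, in electronic energy, lowers the barrier, counted from the reactant at its lowest located minimum, by 1.1 kcal/mol. Moving to the second solvent, going from the gas phase to a conductor-like polarizable continuum model of toluene at B3LYP-D3(BJ)/def2-SVP, in electronic energy, moves the barrier, counted from the reactant at its lowest located minimum, by 0.6 kcal/mol, which counts as about the same. In the last case, going from the gas phase to the SMD (solvation model based on density) continuum model of toluene at B3LYP-D3(BJ)/def2-SVP, in electronic energy, moves the barrier, counted from the reactant at its lowest located minimum, by 0.7 kcal/mol, which counts as about the same.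

Where does the step lead? The path has a -50.9 kcal/mol reaction energy in electronic energy between the minima at the two ends of the path at ωB97M-V/def2-TZVP//B3LYP-D3(BJ)/def2-SVP in the gas phase. It also has a -56.8 kcal/mol reaction energy in electronic energy between the minima at the two ends of the path at B3LYP-D3(BJ)/def2-SVP in the gas phase. The products reach a -47.2 kcal/mol reaction energy in electronic energy between the separate, relaxed molecules of the two sides at ωB97M-V/def2-TZVP//B3LYP-D3(BJ)/def2-SVP in the gas phase. The blind forecast of -46.0 kcal/mol for the reaction energy in electronic energy between the separate, relaxed molecules of the two sides at ωB97M-V/def2-TZVP//B3LYP-D3(BJ)/def2-SVP in the gas phase came out 1.2 kcal/mol too high, which counts as a hit.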